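Notes on one step, for later use: `C[CH:7]=[N+:5]=[N-:8].CC(=O)N[C:2](C)=[CH2:6]>>CC(=O)N[C@@:2]1(C)[C@@H:7](C)[N:5]=[N:8][CH2:6]1`.

The forecaster reasoned at first sight that one transition state would hold both new bonds partly made, perhaps unequally. The step drawn here, read from left to right, is a 1,3-dipolar cycloaddition of a diazo compound to an alkene. Partner A is `C[CH:7]=[N+:5]=[N-:8]`, which bears N5, C7 and N8, and partner B is `[CH2:6]=[C:2](C)NC(C)=O`, which bears C2 and C6.

Reading the drawing: two bonds form, C7-C2 and N8-C6, and C2, C7, N5, N8 and C6 end up in a five-membered ring. C2 carries a methyl group and the amide nitrogen. C6 is a bare methylene end. C7 carries a methyl group and a hydrogen. In the product, N5 and N8 are joined by a double bond, and the amide group stays on C2 as a side chain of the ring.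

Now the forecaster's line of thought. The forecaster reasoned that the amide nitrogen would donate into the double bond, which would make C6 the nucleophilic end. It reasoned that C7 would be the nucleophilic end of partner A and N8 the electrophilic end. The forecaster expected C6 reaching toward N8 to be the better match, so N8-C6 should be the more advanced bond, while C7-C2 should lag. The forecaster also reasoned that C7 would meet resistance at a carbon bearing both a methyl group and the amide nitrogen, and it concluded that this would lengthen that forming bond further. For the barrier, the forecaster judged that a carbon-nucleophilic dipole and an electron-rich alkene would be a poor match, and it assumed that this should push the barrier up. It reasoned that the favourable nature of the addition should hold the barrier back. The forecaster pictured both bonds as still long and bond formation as roughly midway, so it judged the transition state central.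

Over to the calculation. The saddle point has a single imaginary frequency of 466i cm-1, and the path has a single stage.

Carbon-carbon contact: the optimised structure has C7-C2 at 2.28 Å at the transition state. The forecast of 2.45 Å for C7-C2 came out 0.17 Å too long. On the carbon-nitrogen side, the computed geometry has N8-C6 at 2.21 Å. The forecast of 2.25 Å for N8-C6 came out 0.04 Å too long, which counts as a hit. For scale, the ring closes with C7-C2 at 1.56 Å at the product end of the path and N8-C6 at 1.48 Å. The motion across the saddle point divides up as well: of the stretching of the two forming bonds in the imaginary mode, C7-C2 makes up 57%.

How far have the bonds come? Convention for these notes: by bond order is meant the Wiberg bond order in the IAO basis, by charge the IAO charge, at B3LYP-D3(BJ)/def2-SVP. The bond order of C7-C2 at the transition state, 0.34, and that of N8-C6, 0.34, are about the same, and along the path C7-C2 and N8-C6 change together. In terms of progress, C7-C2 has made 36% of its change in bond order at the transition state, and N8-C6 has made 34% of its change in bond order. The two forming bonds have made 35% of their change in bond order on average, with a synchronicity of 0.98 at the transition state. The blind forecast that the transition state would be central does not hold: the transition state is early.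

Inside the two partners, the same structure has a bond order of 1.26 for C7-N5 at the transition state, a bond order of 1.50 for C2-C6 and a bond order of 2.26 for N5-N8.

Next, the orbitals of the separate partners. Partner A has the HOMO of partner A at -5.7 eV at B3LYP-D3(BJ)/def2-SVP and the LUMO of partner A at -1.2 eV at B3LYP-D3(BJ)/def2-SVP. Partner B has the HOMO of partner B at -6.1 eV at B3LYP-D3(BJ)/def2-SVP and the LUMO of partner B at -0.2 eV at B3LYP-D3(BJ)/def2-SVP. Setting the two pairings side by side, the gap from the HOMO of partner B to the LUMO of partner A at B3LYP-D3(BJ)/def2-SVP, 4.9 eV, is smaller than the gap from the HOMO of partner A to the LUMO of partner B at B3LYP-D3(BJ)/def2-SVP, 5.5 eV. On the flow of charge, partner A has given up 0.09 e of charge at the transition state, and partner B has taken up 0.09 e of charge at the transition state.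

Now the energies. For everything below, the setting, unless another is named: electronic energy, ωB97M-V/def2-TZVP//B3LYP-D3(BJ)/def2-SVP, the gas phase, with a barrier measured from the complex of the two partners. The path as a whole comes with a reaction energy of -31.8 kcal/mol in electronic energy between the minima at the two ends of the path at ωB97M-V/def2-TZVP//B3LYP-D3(BJ)/def2-SVP in the gas phase. A check on the medium: going from the gas phase to the SMD (solvation model based on density) continuum model of acetonitrile at B3LYP-D3(BJ)/def2-SVP, in electronic energy, moves the barrier, counted from the complex of the two partners, by 0.3 kcal/mol: the two values count as about the same. The second continuum check runs the same way: going from the gas phase to the SMD (solvation model based on density) continuum model of toluene at B3LYP-D3(BJ)/def2-SVP, in electronic energy, moves the barrier, counted from the complex of the two partners, by 0.1 kcal/mol: the two values count as about the same.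

For the climb itself in the calculation, level after level on the same structures (the saddle point and the minima on both sides, from B3LYP-D3(BJ)/def2-SVP), the barrier in electronic energy above the complex of the two partners in the gas phase reads 22.0 kcal/mol at B3LYP-D3(BJ)/def2-SVP, 23.2 kcal/mol at M06-2X/6-311+G(d,p), 20.8 kcal/mol at PBE0-D3(BJ)/def2-SVP, 25.4 kcal/mol at ωB97X-D/def2-TZVP and 23.4 kcal/mol at ωB97M-V/def2-TZVP. The blind forecast of 20.0 kcal/mol for the barrier in electronic energy above the complex of the two partners at ωB97M-V/def2-TZVP//B3LYP-D3(BJ)/def2-SVP in the gas phase came out 3.4 kcal/mol too low.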